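`CN1CC[C@]2(CCC[C:6]2=[O:5])[C@@]12C(=O)Nc1ccc(Br)cc12.[IrH+:3]<-1<-2<-3<-45(<-[NH2:1]CC[N:7]5S(=O)(C)=O)<-[cH]5[cH]1[cH]2[cH-]4[cH]35`

Start with what stays the same on both sides of the step: the oxindole with its bromine, the pyrrolidine ring with its methyl group, and the methanesulfonyl group on N7. Here is the step, a spiro ketone beside an iridium hydride: `CN1CC[C@]2(CCC[C:6]2=[O:5])[C@@]12C(=O)Nc1ccc(Br)cc12.[IrH+:3]<-1<-2<-3<-45(<-[NH2:1]CC[N:7]5S(=O)(C)=O)<-[cH]5[cH]1[cH]2[cH-]4[cH]35>>CN1CC[C@]2(CCC[C@@H:6]2[OH:5])[C@@]12C(=O)Nc1ccc(Br)cc12.[Ir+:3]1<-2<-3<-4<-5([N:7](CC[NH:1]1)S(=O)(C)=O)<-[cH]1[cH]2[cH-]5[cH]4[cH]13`. Coordinates and energies rest on OrbMol v2, which is a neural network potential. What sits on the metal? In the starting complex Ir3 carries cyclopentadienyl and a mesylated ethylenediamine. Ir3 also carries H3, N1 carries H1, and C6 bears O5 as its ketone oxygen. The charges drawn on the metal and on its ring cancel, and the complex is neutral. What changes? As drawn, C6-H3 and O5-H1 form, and Ir3-H3 and N1-H1 break. As drawn, the step is a transfer of two hydrogens, one from iridium and one from nitrogen, to a carbonyl group. The two drawn molecules make up a single complex at the start and at the end.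

The forecaster had the drawing, the kind of step, the method and a note on the starting form, and no number. The forecaster read the hydride beside the amine proton as a concerted outer-sphere delivery, with H3 going to C6 and H1 going to O5 through a six-membered ring, and with the ketone staying off the iridium. It took the cyclopentadienyl ring as a strong donor that made the hydride electron-rich, and it counted on N1, once an amido nitrogen, to donate into the vacant site on the metal. It saw the quaternary spiro carbon beside C6 as a hindrance to the hydride's approach, and it charged the rigid framework some strain as C6 pyramidalised. It took the start for a hydrogen-bonded complex between N1-H1 and O5, a further small addition to the barrier. Still, it held concerted transfers of this kind to be easy, and it settled on a modest barrier. It weighed the bonds gained against the bonds lost as almost even, let a hydrogen bond from the alcohol to the amido nitrogen help the end, and called the step mildly uphill. From that it placed the saddle somewhat late for the hydride.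

What did the calculation find? Ir3-H3 moves from 1.60 Å at the outset to 1.89 Å at the top. N1-H1 runs from 1.02 Å at the outset to 1.22 Å at the top. C6-H3 is 1.23 Å at the top and 1.10 Å at the finish. O5-H1 is 0.97 Å at the finish. The hydride still bridges metal and carbon at the transition state, nearer to carbon, while the proton is on the move. No length is given for O5-H1 at the saddle point, where the method is less certain. The angle N1-H1-O5 is 166° at the top. O5-C6 goes from 1.21 Å through 1.32 Å at the top to 1.41 Å. At the outset Ir3-N1 is 2.14 Å, at the top 2.08 Å, at the finish 1.92 Å. Ir3-N7 goes from 2.09 Å at the outset to 2.07 Å at the top and to 2.02 Å at the finish. How did the forecast do on those lengths? For C6-H3 at the saddle the guess stood at 1.55 Å, 0.32 Å too long. The forecast of 1.71 Å for Ir3-H3 at the saddle lay 0.18 Å too short.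

And the energies? OrbMol v2 approximates ωB97M-V/def2-TZVPD, and a small network taught at that level on like steps corrected the electronic energies. Zero-point energy is missing from the electronic energies, while a hydrogen moves in this step. Values are gas-phase electronic energy, measured from the starting form. You climb a 24.6 kcal/mol barrier. The barrier counts from a single arrangement and conformer of the partners, and a lower one may exist. The end lies 8.3 kcal/mol above the start. The finish faces a barrier that comes to 16.3 kcal/mol for the way back. The forecast of 11.0 kcal/mol for the barrier lay 13.6 kcal/mol too low. The guess for the end minus the start, 3.0 kcal/mol, was 5.3 kcal/mol too low.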